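Both paths start from the same two molecules, `O=[C:2]=[C:1](Cl)Cl` and `C[C:3]#[C:9]C#N`. In the former, C2 carries the oxygen and C1 the two chlorine atoms; in the latter, a triple bond joins C3, which bears the methyl group, to C9, which bears the cyano group. C3 is the lighter-group carbon, C9 the heavier-group carbon, and C2 the carbonyl carbon of both paths. Each product holds a four-membered ring with a carbonyl group and a dichlorinated carbon in it. On both paths C1-C2 drops to a single bond and C3-C9 drops to a double bond.

The fork lies in the pairing of the atoms. In `O=[C:2]=[C:1](Cl)Cl.C[C:3]#[C:9]C#N>>C[C:3]1=[C:9](C#N)[C:1](Cl)(Cl)[C:2]1=O`, C2-C3 forms and C1-C9 forms, and the carbonyl carbon stands next to the carbon with the methyl group in the ring. This is the lighter-group carbon to carbonyl carbon path. In `O=[C:2]=[C:1](Cl)Cl.C[C:3]#[C:9]C#N>>C[C:3]1=[C:9](C#N)[C:2](=O)[C:1]1(Cl)Cl`, C2-C9 forms and C1-C3 forms, and the carbonyl carbon stands next to the carbon with the cyano group. This is the heavier-group carbon to carbonyl carbon path.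

For what comes below, the charges are IAO charges and the bond orders are of Wiberg's kind, in the IAO basis, at B3LYP-D3(BJ)/def2-SVP. Three questions are open. How far apart are the reacting atoms at each transition state? How high is each barrier? Which of the two new bonds has come further on each path?

The optimised saddle point of the pairing with C2-C3 has C1-C9 at 2.92 Å and C2-C3 at 1.84 Å at the transition state of the lighter-group carbon to carbonyl carbon path. The rival saddle point has C1-C3 at 2.80 Å and C2-C9 at 1.76 Å at the transition state of the heavier-group carbon to carbonyl carbon path.

Now the barriers. The level is ωB97M-V/def2-TZVP//B3LYP-D3(BJ)/def2-SVP in the gas phase, the energies are given in electronic energy and a barrier is counted from the separated molecules, unless something else is named. Going from the lighter-group carbon to carbonyl carbon path to the heavier-group carbon to carbonyl carbon path raises the barrier in electronic energy above the separated molecules at ωB97M-V/def2-TZVP//B3LYP-D3(BJ)/def2-SVP in the gas phase by 1.1 kcal/mol, from 23.0 kcal/mol to 24.1 kcal/mol. On these figures, the lighter-group carbon to carbonyl carbon path is favoured over the heavier-group carbon to carbonyl carbon path, of the paths computed.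

Where do the two saddle points lie along their paths? The transition state is early in both paths. And which new bond has come further? In the calculation, C2-C3 is further along than C1-C9 at the transition state of the lighter-group carbon to carbonyl carbon path. The rival structure answers in kind: C2-C9 is further along than C1-C3 at the transition state of the heavier-group carbon to carbonyl carbon path. Both of the bonds so named end on C2, the carbonyl carbon.

What of the charges? For the atoms of the dichlorinated molecule, the two paths are about the same in the charge on C1 and the charge on C2, all at the transition state. The carbons of the former triple bond carry the contrast. One saddle point has C3 with a charge of 0.07 e at the transition state of the lighter-group carbon to carbonyl carbon path and C9 with a charge of -0.01 e. The other has C3 with a charge of 0.16 e at the transition state of the heavier-group carbon to carbonyl carbon path and C9 with a charge of -0.07 e.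

The two ring products stand apart as well, and the reaction energy in electronic energy between the separate, relaxed molecules of the two sides at ωB97M-V/def2-TZVP//B3LYP-D3(BJ)/def2-SVP in the gas phase on the heavier-group carbon to carbonyl carbon path, -53.7 kcal/mol, is lower than that on the lighter-group carbon to carbonyl carbon path, -51.7 kcal/mol. Beside the first pair of barriers stands a second: the barrier in electronic energy above the separated molecules at B3LYP-D3(BJ)/def2-SVP in the gas phase on the lighter-group carbon to carbonyl carbon path, 14.9 kcal/mol, is lower than that on the heavier-group carbon to carbonyl carbon path, 17.8 kcal/mol.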